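The question is which bonds change in `C[BH-:8](C)/[O+:3]=[CH:1]/C>>C[B:8](C)[O:3][CH2:1]C` and what sits at the reacting atoms. The step drawn here, read from left to right, is a hydride shift from boron to carbon in the Lewis adduct of a borane and a carbonyl compound. H8-C1 forms, B8-H8 breaks, and C1-O3 drops to a single bond. The reactant is the adduct of acetaldehyde and dimethylborane. Its B8 carries two methyl groups, H8 and O3, and bears a formal negative charge. O3 is doubly bonded to C1 and bears a formal positive charge. Besides O3, C1 carries one methyl group and one hydrogen. The product has no formal charges. In it, C1 carries two hydrogens, the former H8 among them, and a methyl group, which gives an ethyl group on O3. B8 has three bonds, to two methyl groups and to O3. No structure was relaxed in a solvent model: each such model acts on the gas-phase geometries as they are; every barrier here is an electronic energy at B3LYP-D3(BJ)/def2-SVP; as its zero a barrier has the reactant at its lowest located minimum. The barrier of this step is 12.8 kcal/mol in the gas phase, 14.5 kcal/mol in a conductor-like polarizable continuum model of toluene; that makes a shift of +1.7 kcal/mol. Looking at all 257 counted steps of this class, the shifts centre on a median of +1.5 kcal/mol, with eight of ten inside +1.1 kcal/mol to +1.9 kcal/mol; this step belongs to those counted and lies within that span. If a further step of this class is in question, to get the barrier in the conductor-like model of toluene, add 1.5 kcal/mol to the one in the gas phase; the margin on that is 0.4 kcal/mol, the span's greatest distance from the median; the margin is on the shift alone, not on how true the continuum model is. On the present step 12.8 kcal/mol plus 1.5 kcal/mol comes out at 14.3 kcal/mol; the barrier computed in the conductor-like model of toluene is 14.5 kcal/mol, so that 0.2 kcal/mol lies between the two, inside the margin; with nothing added the gap would be 1.7 kcal/mol.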